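The cyclopropyl member: `C1CC1[C@@H]1C[C@H:6]2[CH:7]=[CH:3][C@@H:1]1[N:8]=[N:4]2>>C1CC1[C@@H]1C[CH:6]=[CH:7][CH:3]=[CH:1]1.[N:4]#[N:8]`

The methylcarbamoyl member: `CNC(=O)[C@H]1C[C@@H:6]2[CH:7]=[CH:3][C@H:1]1[N:8]=[N:4]2>>CNC(=O)[C@H]1C[CH:6]=[CH:7][CH:3]=[CH:1]1.[N:4]#[N:8]`

The two reactions shown share their class: either one, taken from left to right as drawn, is a retro-Diels-Alder loss of dinitrogen from the bridged adduct of an azine and an alkene or allene.

Same in both: a six-membered carbon ring with C1 and C6 bridged by two nitrogens, C1 bonded to N8 and C6 to N4. Between C1 and C6 that ring runs one way through C3 and C7, and the other way through a methylene and the carbon bearing the group. Left-hand side of each reaction: one bicyclic molecule, with N4-N8 drawn as a double bond and C3-C7 as a carbon-carbon double bond. Right-hand side of each: two separate molecules, a substituted cyclohexadiene and dinitrogen. Two bonds break, C6-N4 and N8-C1. C6-C7 and C1-C3 each rise to a double bond, C3-C7 drops to a single bond, and N4-N8 rises to a triple bond. The changed group is a three-membered carbon ring in the cyclopropyl member and an amide attached through its carbonyl carbon in the methylcarbamoyl member. In each member, on both sides, it sits on the unlabelled ring carbon next to C1, the saturated carbon between C1 and the methylene attached to C6.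

Reaction energies are ranked with their signs, the more negative being the lower, and not ranked at 1.0 kcal/mol or less apart; reactants and products keep the structures optimised at B3LYP-D3(BJ)/def2-SVP, at whichever level their energy is computed; for both members the reaction energy is taken between the separate, relaxed molecules of the two sides, right-hand side less left-hand side; the four reaction energies are electronic energies, computed for the gas phase.

Taken at M06-2X/def2-TZVP, the reaction energy is -39.3 kcal/mol in the cyclopropyl member's case and -40.5 kcal/mol in the methylcarbamoyl member's; the methylcarbamoyl member's reaction energy is the lower of the two, by 1.2 kcal/mol.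

For the reaction energy at ωB97M-V/def2-TZVP the calculation returns -37.5 kcal/mol for the cyclopropyl member and -38.7 kcal/mol for the methylcarbamoyl member, so that the methylcarbamoyl member lies 1.2 kcal/mol lower.

Run the methylcarbamoyl member's reaction forwards and the cyclopropyl member's backwards, on paper: the energy of that exchange is the methylcarbamoyl member's reaction energy less the cyclopropyl member's.

The step from M06-2X/def2-TZVP to ωB97M-V/def2-TZVP changes the reaction energy of the cyclopropyl member by +1.8 kcal/mol and that of the methylcarbamoyl member by +1.8 kcal/mol; the difference is -1.2 kcal/mol both times: unchanged to the tenth.

In this class, where 416 pairs of 385 reactions are counted, a pair's difference changes by a median of 0.2 kcal/mol, against 2.0 kcal/mol for a reaction energy alone, both as sizes; in eight pairs out of ten the change is 0.3 kcal/mol or less; a lower member is named at M06-2X/def2-TZVP in 201 pairs; at ωB97M-V/def2-TZVP that member stays lower in 183, gives way in none, and the call is too close in 18; this pair was itself counted for the class.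

If a further pair from the class is to be judged, estimate the difference at ωB97M-V/def2-TZVP by the one at M06-2X/def2-TZVP; eight times out of ten the two lie within 0.3 kcal/mol; the ranking is kept in 183 of 201 ranked pairs; a difference changes by 0.2 kcal/mol in the median, a reaction energy on its own shifts by 2.0 kcal/mol: at least twice as much; what is measured is the change of level, not the error of either level.

The rule holds exactly here: the difference is the same to the tenth at both settings; the methylcarbamoyl member stays the lower member, at M06-2X/def2-TZVP and at ωB97M-V/def2-TZVP.

How often such an estimate holds was counted on some computed cases of the class; for further cases it may hold less often.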